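`O=C1OC[CH2:8][NH:6]1`

Student: How far does the barrier of this loss of dihydrogen depend on the level at which it is evaluated?

Tutor: Start with the bonds. C8-H8a breaks, C8-H8b breaks, and H8a-H8b forms. All of this happens in the same step, and both hydrogen atoms come from the one carbon. The reactant is `O=C1OC[CH2:8][NH:6]1`, a five-membered ring that holds a carbonyl carbon between a ring oxygen and the nitrogen N6. C8 is the methylene carbon next to N6. The products are `[H][H]` and `O=C1OC[C-:8]=[NH+:6]1`. In the second of these C8 has no hydrogen left and is drawn with a negative formal charge, N6 is drawn with a positive one, and N6-C8 rises to a double bond.

At the saddle point C8, H8a and H8b form a ring of three atoms, while the N6-C8 bond lies outside that ring.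

The saddle point and the minima on both sides of it were optimised at B3LYP-D3(BJ)/def2-SVP in the gas phase. Each further level is a single point on those same structures. Two questions are then open. What does going to B3LYP/def2-SVP do to the barrier? And what does going to ωB97M-V/def2-TZVP do to it?

Before any energy, the convention: what follows is electronic energy at B3LYP-D3(BJ)/def2-SVP in the gas phase wherever nothing else is named, with each barrier counted from the minimum at the reactant end of the path.

Take the shifts in that order. For the second level, in electronic energy in the gas phase, the change from B3LYP-D3(BJ)/def2-SVP to B3LYP/def2-SVP//B3LYP-D3(BJ)/def2-SVP moves the barrier, counted from the minimum at the reactant end of the path, by 0.7 kcal/mol, which counts as about the same. For the remaining level, in electronic energy in the gas phase, the change from B3LYP-D3(BJ)/def2-SVP to ωB97M-V/def2-TZVP//B3LYP-D3(BJ)/def2-SVP raises the barrier, counted from the minimum at the reactant end of the path, by 4.1 kcal/mol.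

Now the barriers themselves, in the same order of levels. The geometry's own level yields a barrier of 82.3 kcal/mol in electronic energy above the minimum at the reactant end of the path at B3LYP-D3(BJ)/def2-SVP in the gas phase. The single points at the second level lead to a barrier of 83.0 kcal/mol in electronic energy above the minimum at the reactant end of the path at B3LYP/def2-SVP//B3LYP-D3(BJ)/def2-SVP in the gas phase. For the third level the calculation finds a barrier of 86.4 kcal/mol in electronic energy above the minimum at the reactant end of the path at ωB97M-V/def2-TZVP//B3LYP-D3(BJ)/def2-SVP in the gas phase.

How do the products lie relative to the reactant? Here too the geometry's own level comes at the start, with a reaction energy in electronic energy between the minima at the two ends of the path at B3LYP-D3(BJ)/def2-SVP in the gas phase that comes to 64.3 kcal/mol. Next stands a reaction energy in electronic energy between the minima at the two ends of the path at B3LYP/def2-SVP//B3LYP-D3(BJ)/def2-SVP in the gas phase that comes to 63.5 kcal/mol. The list closes with a reaction energy in electronic energy between the minima at the two ends of the path at ωB97M-V/def2-TZVP//B3LYP-D3(BJ)/def2-SVP in the gas phase that comes to 62.5 kcal/mol.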